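`CC/[CH:1]=[N+:7](/C)[O-:3].CO[C:4]#[C:9]C>>CC[C@H:1]1[N:7](C)[O:3][C:4](OC)=[C:9]1C`

`CC/[CH:1]=[N+:7](/C)[O-:3].C[C:9]#[C:4]CO>>CC[C@H:1]1[N:7](C)[O:3][C:4](CO)=[C:9]1C`

The two reactions shown share their class: either one, taken from left to right as drawn, is a 1,3-dipolar cycloaddition of a nitrone to an alkyne.

Same in both reactions: the left-hand side holds the nitrone, with an ethyl group on C1, a methyl group on N7, a plus charge on N7 and a minus charge on O3, plus an alkyne whose C9 carries a methyl group. The right-hand side of each is one molecule with a ring of five atoms: C1, N7, O3, C4, C9. Two bonds are new there, C1-C9 and O3-C4, the same two in both members, and they close the ring. C1-N7 drops to a single bond. C9-C4, a triple bond on the left-hand side, is a double bond on the right-hand side. The formal charges on N7 and O3 are gone.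

What differs is the group on C4, an atom whose bonds change, and it stands there on both sides. In the methoxy member, the oxygen of the methoxy group is bonded straight to C4: an alkyne carbon on the left-hand side, a ring carbon bonded to O3 and C9 on the right-hand side. In the hydroxymethyl member, a methylene carbon bearing a hydroxyl group is what is bonded to C4, with the hydroxyl oxygen one atom further off.

Two reaction energies within 1.0 kcal/mol of each other are too close to call; otherwise the more negative one is named as the lower; the four reaction energies are electronic energies, computed for the gas phase; both reaction energies are defined alike: the difference between the separate, relaxed molecules of the two sides, with the left-hand side subtracted; at neither level is a structure relaxed again: reactants and products stand as optimised at B3LYP-D3(BJ)/def2-SVP.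

At M06-2X/def2-TZVP, -54.7 kcal/mol is computed as the reaction energy of the methoxy member, -46.6 kcal/mol as that of the hydroxymethyl member; the difference comes to 8.1 kcal/mol, and the lower value belongs to the methoxy member.

Taken at ωB97M-V/def2-TZVP, the reaction energy is -58.7 kcal/mol in the methoxy member's case and -50.0 kcal/mol in the hydroxymethyl member's: a difference of 8.7 kcal/mol, and the methoxy member lies lower.

Subtracting the methoxy member's reaction energy from the hydroxymethyl member's gives the energy of a formal exchange: the hydroxymethyl member's reaction forwards, the methoxy member's backwards.

From M06-2X/def2-TZVP to ωB97M-V/def2-TZVP, -4.0 kcal/mol is the shift of the methoxy member's reaction energy and -3.4 kcal/mol that of the hydroxymethyl member's; that takes the difference from +8.1 kcal/mol to +8.7 kcal/mol: a change of 0.6 kcal/mol.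

The count for this class covers 474 pairs built from 451 reactions: 0.3 kcal/mol is the median size of a difference's change, 2.8 kcal/mol that of a reaction energy's shift; in eight pairs out of ten the change is 0.6 kcal/mol or less; a lower member can be named at M06-2X/def2-TZVP in 319 pairs: at ωB97M-V/def2-TZVP the same member is lower in 298, the other in none, and the call is too close in 21; the pairs counted for the class include this pair.

Given a further pair from this class, the difference at ωB97M-V/def2-TZVP can be put equal to the one at M06-2X/def2-TZVP, a rule that is off by 0.6 kcal/mol or less eight times out of ten; the lower member stays the lower in 298 of 319 pairs that can be ranked; single reaction energies are shifted at least twice as much, 2.8 kcal/mol against 0.3 kcal/mol in the median; the accuracy of either level is not what these counts test.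

Held against that rule, this pair's difference changes by 0.6 kcal/mol, within the rule's 0.6 kcal/mol; at M06-2X/def2-TZVP as at ωB97M-V/def2-TZVP, the lower reaction energy belongs to the methoxy member.

How often such an estimate holds was counted on some computed cases of the class; for further cases it may hold less often.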